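Two bonds have to be made in `CO[c:7]1[cH:6][cH:1]o[cH:8]1.CCC/[CH:3]=[N:4]/C>>CCC[C@@H:3]1[C@H:8]2O[C@H:1]([CH:6]=[C:7]2OC)[N:4]1C`: C8-C3 and C1-N4. In the five-membered ring of `CO[c:7]1[cH:6][cH:1]o[cH:8]1` the ring oxygen stands between C1 and C8, and the methoxy group stands on C7, next to C8. In `CCC/[CH:3]=[N:4]/C` the propyl group is on C3 and the methyl group on N4.

C3-N4 drops to a single bond. C8-C7 drops to a single bond, and so does C6-C1, while C7-C6 rises to a double bond. The product `CCC[C@@H:3]1[C@H:8]2O[C@H:1]([CH:6]=[C:7]2OC)[N:4]1C` keeps the ring oxygen between C1 and C8, and the methoxy group stays on C7. As drawn, from left to right, this step is a hetero-Diels-Alder reaction of a diene with a heterodienophile.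

The saddle point and the minima on both sides were optimised at B3LYP-D3(BJ)/def2-SVP. The energies at M06-2X/6-311+G(d,p) and at ωB97X-D/def2-TZVP are single points on those geometries. At the saddle point the reacting atoms form a ring of six atoms, and the transition state is endo, with propyl as the reference group.

How high does this saddle point stand? How far does its barrier differ from level to level? And what of the reaction energy? Unless the sentence names something else, read every energy as electronic energy at B3LYP-D3(BJ)/def2-SVP in the gas phase and every barrier as measured from the separated molecules.

The shifts come first, and M06-2X/6-311+G(d,p) is the first level to take. In electronic energy in the gas phase, the change from B3LYP-D3(BJ)/def2-SVP to M06-2X/6-311+G(d,p)//B3LYP-D3(BJ)/def2-SVP moves the barrier, counted from the separated molecules, by 0.7 kcal/mol: the two values count as about the same.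

The next level is ωB97X-D/def2-TZVP. In electronic energy in the gas phase, the change from B3LYP-D3(BJ)/def2-SVP to ωB97X-D/def2-TZVP//B3LYP-D3(BJ)/def2-SVP raises the barrier, counted from the separated molecules, by 4.5 kcal/mol.

With the shifts in hand, what are the barriers themselves? Level after level on the same structures (the saddle point and the minima on both sides, from B3LYP-D3(BJ)/def2-SVP), the barrier in electronic energy above the separated molecules in the gas phase reads 23.9 kcal/mol at B3LYP-D3(BJ)/def2-SVP, 24.6 kcal/mol at M06-2X/6-311+G(d,p) and 28.4 kcal/mol at ωB97X-D/def2-TZVP.

Now the product side: where does `CCC[C@@H]1[C@H]2O[C@H](C=C2OC)N1C` lie against the two starting molecules? The calculation finds a reaction energy that comes to -4.8 kcal/mol between the separate, relaxed molecules of the two sides, in electronic energy at B3LYP-D3(BJ)/def2-SVP in the gas phase. Next comes a reaction energy that comes to -8.7 kcal/mol between the separate, relaxed molecules of the two sides, in electronic energy at M06-2X/6-311+G(d,p)//B3LYP-D3(BJ)/def2-SVP in the gas phase. Then there is a reaction energy that comes to -6.7 kcal/mol between the separate, relaxed molecules of the two sides, in electronic energy at ωB97X-D/def2-TZVP//B3LYP-D3(BJ)/def2-SVP in the gas phase.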